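On the reacting atoms of `C[C@@:9]1(c2cc(F)cc(F)c2)[CH2:1][C:2](=O)[O:4]1`, the groups can be read directly from the drawing. C9 carries a methyl group and an aryl group, a phenyl ring with two fluorine atoms, each meta to the ring carbon attached to C9. The remaining two bonds of C9 lie in the four-membered ring, one to the methylene carbon C1 and one to the ring oxygen O4. C9 therefore bears four different groups and is a stereocentre as drawn. C1 carries two hydrogens and no other substituent, and it links C9 to C2. C2 is the carbonyl carbon: it holds a doubly bonded oxygen outside the ring and closes the ring through its single bond to O4. The ring thus consists of three carbons and one oxygen, in the sequence C9, C1, C2, O4, and the molecule is a cyclic ester.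

The reaction is written as `C[C@@:9]1(c2cc(F)cc(F)c2)[CH2:1][C:2](=O)[O:4]1>>C[C:9](c1cc(F)cc(F)c1)=[CH2:1].O=[C:2]=[O:4]`. In this step the ring comes apart into two separate molecules. C1-C2 breaks and C9-O4 breaks, and each fragment keeps two of the ring atoms. C1-C9 rises to a double bond, and O4-C2 rises to a double bond. The fragment holding C9 and C1 is the alkene `[CH2:1]=[C:9](C)c1cc(F)cc(F)c1`. The methyl group and the difluorophenyl ring both stay on C9, at one end of the double bond, and C1 is the methylene end, with its two hydrogens. This product has no stereocentre. The other fragment, `O=[C:2]=[O:4]`, is carbon dioxide, with C2 at its centre and O4 and the former carbonyl oxygen as its two oxygens.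

As drawn, this reaction is a loss of carbon dioxide from a beta-lactone ([2+2] cycloreversion to an alkene); a card of that class is counted over 30 such reactions that we have computed ourselves, each with a path that joins its two ends; all of them start from a 4,4-disubstituted beta-lactone, and vary in the group on the ring carbon of the beta-lactone that bears the ring oxygen and a methyl group. A barrier counts from the minimum at the reactant end of the path; all energies are electronic, at ωB97M-V/def2-TZVP//B3LYP-D3(BJ)/def2-SVP in the gas phase. The card's barriers have a median of 38.9 kcal/mol; eight of ten lie between 36.6 kcal/mol and 41.0 kcal/mol. Tried on its own members, each left out in turn, the median of the others misses the calculated barrier by 1.5 kcal/mol on the mean; 70% of these estimates lie within two kcal/mol. The card's estimate for this reaction, made without it, comes to 38.9 kcal/mol. The calculation gives a barrier of 39.3 kcal/mol. This barrier lies inside the span in which eight of ten of the card's barriers lie. The estimate came out 0.4 kcal/mol too low, a miss smaller than the card's mean error of 1.5 kcal/mol. At the saddle point, C1-C2: between 1.69 Å and 1.76 Å in eight of ten of the card's reactions, 1.73 Å by the card's estimate, 1.71 Å in the calculation; C9-O4: between 2.18 Å and 2.29 Å in eight of ten of the card's reactions, 2.23 Å by the card's estimate, 2.26 Å in the calculation. The saddle point is central, judged by how far the bond changes have come.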